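Two bonds change hands in `N#C[C:9]([O:2][C:8](N)=O)=[CH2:6]>>N#C[C:9](=[O:2])[CH2:6][C:8](N)=O`. As drawn, the starting material is an enol carbamate: an alkene carbon carries a cyano group and an oxygen, and that oxygen holds the carbamoyl group. In the product the carbamoyl group sits on the former methylene carbon, next to a new ketone. C6-C8 forms and C8-O2 breaks, and the reacting atoms close a ring of four atoms at the transition state.

Bond by bond, the Wiberg order (IAO basis, at B3LYP-D3(BJ)/def2-SVP) at the reactant end of the path, then at the transition state, then at the product end: C6-C8 0.01, 0.31, 0.93; C8-O2 0.96, 0.33, 0.01; C9-O2 1.00, 1.41, 1.84; C6-C9 1.80, 1.35, 1.00.

C8 is the carbonyl carbon of the carbamoyl group; in the starting material it is tied to the enol oxygen O2, in the product to the methylene carbon C6. For these two bonds the calculation finds that among the bonds that form or break the one furthest along at the transition state is C8-O2, which breaks, at 66% of its change in bond order; the one least far along is C6-C8, which forms, at 33%. In the mode that belongs to the single imaginary frequency of 776i cm-1 at the transition state, C6-C8 has the largest share of the stretching of the two forming and breaking bonds: 55%.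

The IAO charges on the labelled atoms, at B3LYP-D3(BJ)/def2-SVP, in e, again at the reactant end of the path, the transition state and the product end: C8 0.59, 0.54, 0.44; O2 -0.33, -0.43, -0.35; C9 0.16, 0.30, 0.36; C6 -0.30, -0.45, -0.35.

C6 is the terminal methylene carbon of the alkene, the atom that receives the carbamoyl group. By the computed charges, the largest shift toward negative charge among the labelled atoms on the way to the transition state is C6's: 0.15 e. Its neighbour C9 bears the cyano group and the oxygen O2, and it becomes the ketone carbon of the product; among the labelled atoms C9 has become more positive by 0.14 e on the way to the transition state, more than any other. Added up over the changing bonds that end at one atom, the Wiberg orders at the reactant end of the path, at the transition state and at the product end come to: C6 (C6-C8 and C6-C9): 1.81, 1.66, 1.93, lowest at the transition state; C9 (C9-O2 and C6-C9): 2.80, 2.76, 2.84, the same within 0.10 at all three.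

For this move of the carbamoyl group from O2 to C6 the calculation gives a 61.6 kcal/mol barrier in electronic energy above the minimum at the reactant end of the path at ωB97M-V/def2-TZVP//B3LYP-D3(BJ)/def2-SVP in the gas phase.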